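`CC[C:6](C)=[N+:9]=[N-:2].c1cc([C:3]#[CH:5])co1`

Two bonds have to be made here, C6-C3 and N2-C5, and the reaction as drawn is `CC[C:6](C)=[N+:9]=[N-:2].c1cc([C:3]#[CH:5])co1>>CC[C@@:6]1(C)[N:9]=[N:2][CH:5]=[C:3]1c1ccoc1`. Look at what else changes in the drawing between the two sides. C6-N9 drops to a single bond. C3-C5 is a triple bond on the left and a double bond on the right. What do the atoms carry? C6 bears a methyl and an ethyl group, C3 bears the furan ring, and C5 bears a hydrogen. In the product, C6, N9, N2, C5 and C3 make up a new five-membered ring.

As drawn, from left to right, this step is a 1,3-dipolar cycloaddition of a diazo compound to an alkyne.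

At the saddle point, the reacting atoms form a ring of five atoms. That saddle point and the minima on both sides were optimised at B3LYP-D3(BJ)/def2-SVP, and every other level you meet today is a single point on those structures. So what is open? How high is the barrier at each level, and how far does the number differ from one level to the next? The level is B3LYP-D3(BJ)/def2-SVP in the gas phase, the energies are given in electronic energy and a barrier is counted from the separated molecules, unless something else is named.

Take the shifts before the barriers themselves. What does a single point at PBE0-D3(BJ)/def2-SVP do? Going from B3LYP-D3(BJ)/def2-SVP to PBE0-D3(BJ)/def2-SVP//B3LYP-D3(BJ)/def2-SVP, in electronic energy in the gas phase, moves the barrier, counted from the separated molecules, by 0.8 kcal/mol: the two values count as about the same. And a single point at B3LYP/6-31G(d)? Going from B3LYP-D3(BJ)/def2-SVP to B3LYP/6-31G(d)//B3LYP-D3(BJ)/def2-SVP, in electronic energy in the gas phase, raises the barrier, counted from the separated molecules, by 8.4 kcal/mol.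

Now for the heights, in the same order. You start from a barrier of 8.4 kcal/mol above the separated molecules, in electronic energy at B3LYP-D3(BJ)/def2-SVP in the gas phase. Next comes a barrier of 7.6 kcal/mol above the separated molecules, in electronic energy at PBE0-D3(BJ)/def2-SVP//B3LYP-D3(BJ)/def2-SVP in the gas phase. The third entry for this saddle point is a barrier of 16.8 kcal/mol above the separated molecules, in electronic energy at B3LYP/6-31G(d)//B3LYP-D3(BJ)/def2-SVP in the gas phase.

What about the two ends of the step, with the saddle point left aside? Here you start from a reaction energy of -59.0 kcal/mol between the separate, relaxed molecules of the two sides, in electronic energy at B3LYP-D3(BJ)/def2-SVP in the gas phase. Beside it stands a reaction energy of -67.4 kcal/mol between the separate, relaxed molecules of the two sides, in electronic energy at PBE0-D3(BJ)/def2-SVP//B3LYP-D3(BJ)/def2-SVP in the gas phase. The third level gives a reaction energy of -53.2 kcal/mol between the separate, relaxed molecules of the two sides, in electronic energy at B3LYP/6-31G(d)//B3LYP-D3(BJ)/def2-SVP in the gas phase.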